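`Fc1c(F)c(F)c(-c2ccc[n:5]c2)c(F)c1F.[CH2:2]1[O:8][O:9]1`

Which bonds have to be made and broken between N5, O8, O9 and C2 in `Fc1c(F)c(F)c(-c2ccc[n:5]c2)c(F)c1F.[CH2:2]1[O:8][O:9]1>>Fc1c(F)c(F)c(-c2ccc[n+:5]([O-:8])c2)c(F)c1F.[CH2:2]=[O:9]`?

The step drawn here, read from left to right, is an oxidation of a pyridine at nitrogen to its N-oxide by a dioxirane.

What is new on the product side? N5-O8 forms, and O8 has no other bond there. O9-C2 rises to a double bond.

What is gone? O8-O9 breaks and O8-C2 breaks. O8 passes from the carbon and oxygen of its three-atom ring to N5, and O9 ends up with C2 as its one partner.

What are the two molecules on the left? The first is a pyridine, a six-membered ring of one nitrogen and five carbons, with a pentafluorophenyl ring on one of those carbons. A single ring carbon lies between the nitrogen and the carbon that carries the fluorinated ring. The second is a three-membered ring of one carbon and two oxygens, and its two oxygens are bonded to each other.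

What are the two molecules on the right? One is the pyridine oxide, which has an oxygen on the ring nitrogen. The other is formaldehyde, the smallest molecule with a carbon-oxygen double bond.

What sits at the reacting atoms? N5 has two ring carbons as neighbours, and each of them bears one hydrogen. In the product, N5 carries a formal positive charge and O8 a formal negative charge. C2 bears two hydrogens, and neither O8 nor O9 bears any.

The two levels differ in how the energy is computed, not in the structures: the geometries are those of B3LYP-D3(BJ)/def2-SVP; each reaction energy is taken between the separate, relaxed molecules of the two sides; all energies are electronic energies in the gas phase.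

This step's reaction energy reads -32.5 kcal/mol at B3LYP/def2-SVP and -33.3 kcal/mol at B3LYP-D3(BJ)/def2-SVP; that is a shift of -0.8 kcal/mol.

Within the class, over 36 counted steps, the median shift is -0.7 kcal/mol and eight of ten fall between -1.3 kcal/mol and -0.3 kcal/mol; this step is among those counted and lies inside that span.

For a further step in this class, take 0.7 kcal/mol off the value at B3LYP/def2-SVP, and the result estimates that step's reaction energy at B3LYP-D3(BJ)/def2-SVP; 0.6 kcal/mol is the margin, as far as that span reaches from the median; it is the shift's spread that the margin measures: how near either level comes to the true value is another matter; a margin of more than half the median (0.6 kcal/mol on 0.7 kcal/mol) leaves the sign of the shift settled in eight cases of ten and its size open between -1.3 kcal/mol and -0.3 kcal/mol: what carries over is which way, not how far.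

On this step: -32.5 kcal/mol less 0.7 kcal/mol gives -33.2 kcal/mol; at B3LYP-D3(BJ)/def2-SVP the calculation gives -33.3 kcal/mol; the difference, 0.1 kcal/mol, is inside the margin; taken over unchanged, the value at B3LYP/def2-SVP would lie 0.8 kcal/mol from the one at B3LYP-D3(BJ)/def2-SVP. This step's reaction energy is better taken from ωB97M-V/def2-TZVP, which on the same geometries gives -26.3 kcal/mol.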